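The forecaster could see the drawn structures and the two bonds that change, and it could see no number from the calculation. It had this reaction in front of it: `Nc1ncc([S@+]([O-])c2cccc3ccc[n:2]c23)s1.[CH3:9][Br:1]>>Nc1ncc([S@+]([O-])c2cccc3ccc[n+:2]([CH3:9])c23)s1.[Br-:1]`

What happens here is a substitution of halide by a pyridine-type nitrogen.

In the labels, N2 is the ring nitrogen, C9 is the methyl carbon of the bromomethane, and Br1 is the halide. N2-C9 forms and C9-Br1 breaks.

The forecaster reasoned that two neutral partners would become a cation and a bromide anion. It thought the separating charge would have only the attraction between the ions and the ring framework to steady it. It judged that this would push the barrier up. The sulfinyl group was expected to get in the way of the incoming methyl at N2. The forecaster argued that this group would also make N2 a weaker nucleophile. The forecaster thought the negative oxygen might turn toward the growing positive charge and win back part of the penalty. It expected the aminothiazole ring to give some density to the sulfur as well. The forecaster pictured a transition state with a well-stretched carbon-bromine bond and a fairly short new nitrogen-carbon bond.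

Now the computed side. Energies and geometries were computed with OrbMol v2, which is a neural network potential. Gas-phase free energy (low modes after Grimme, 298 K, 1 atm) is meant, counted from the complex of the two partners, save where noted.

How high is the step? In the calculation the step has a 38.5 kcal/mol barrier. The blind forecast of 28.0 kcal/mol for the barrier lay 10.5 kcal/mol too low. The barrier belongs to a single initial conformer.

Next comes the transition state itself. For the numbers on bonds and charge, GFN2-xTB provided the Wiberg bond orders and the charges. Around the methyl carbon, the computed structure has N2-C9-Br1 at 178° in the transition structure. The two changing bonds carry a bond order of 0.45 for N2-C9 in the transition state and a bond order of 0.48 for C9-Br1. As for where the charge sits, the substrate has given up charge at the transition state, and the bromomethane has taken up charge at the transition state.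

That leaves the lengths, beginning with the new bond. The saddle point shows N2-C9 of length 1.90 Å in the transition state. The forecast of 2.03 Å for N2-C9 lay 0.13 Å too long. The product has N2-C9 of length 1.49 Å at the path's product end.

Now the bond to the halide. The reactant has C9-Br1 of length 1.94 Å at the reactant end of the path, and the saddle point has C9-Br1 of length 2.52 Å in the transition state. The guess of 2.40 Å for C9-Br1 lay 0.12 Å too short. The potential was trained to match ωB97M-V in def2-TZVPD.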